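Let us begin at the reactant end of the path, where every bond stands as drawn, and put the whole step on the board: `C/[C:6]([CH3:5])=[CH:8]/[CH-:4][N+:7]#[C:2]c1ccc(C#N)cc1>>C[C:6](=[CH2:5])/[CH:8]=[CH:4]\[N:7]=[CH:2]\c1ccc(C#N)cc1`. As drawn, from left to right, this step is a [1,6] shift of hydrogen from a methyl group, cis to the dipole on the far carbon of the vinyl group, to the nitrile carbon of a C-vinyl nitrile ylide, giving a 2-azatriene.

We read the left-hand side slowly, atom by atom. At one end of the molecule sits a benzene ring that bears a cyano group, and the same ring carries C2. C2 has a triple bond to N7, and N7 bears the formal positive charge. Next to N7 comes C4, with the formal negative charge and one hydrogen. C4 is joined to C8, and C8 holds a double bond to C6. C6 carries two methyl groups, and one of them is C5, with H5 among its three hydrogens.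

Now we go to the right-hand side. The formal charges are gone. C5 is a methylene end with two hydrogens and a double bond to C6, C6 keeps its other methyl group, and C2 now holds the former H5. Counting along the chain C5, C6, C8, C4, N7, C2, we find six atoms, so H5 moves from one end of that chain to the other.

Two bonds to hydrogen are at stake: H5-C5 breaks and H5-C2 forms. In the same step C5-C6 rises to a double bond, C8-C4 rises to a double bond, C6-C8 drops to a single bond, and C2-N7 drops from a triple to a double bond. The benzene ring and the cyano group keep their bonds as drawn.

Two conventions go on the board now. Unless something else is named, barriers are counted from the minimum at the reactant end of the path and given in electronic energy, in the gas phase, at B3LYP-D3(BJ)/def2-SVP. Bond orders are Wiberg bond orders in the IAO basis.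

Our eyes stay on H5. Where does the transition state lie? 60% of the stretch of the path in which the bonds change lies before the transition state. On the board go H5 and its two partners, C5 and C2: 60% of the way along the stretch of the path in which the bonds change, the electronic energy at B3LYP-D3(BJ)/def2-SVP in the gas phase lies 10.5 kcal/mol above the minimum at the reactant end of the path; H5-C2 measures 1.44 Å (bond order 0.38), H5-C5 measures 1.29 Å (0.55).

How high is the barrier? The calculation gives a barrier of 10.5 kcal/mol at B3LYP-D3(BJ)/def2-SVP in the gas phase, in electronic energy, above the minimum at the reactant end of the path. Beside it stands a barrier of 13.2 kcal/mol at ωB97M-V/def2-TZVP//B3LYP-D3(BJ)/def2-SVP in the gas phase, in electronic energy, above the minimum at the reactant end of the path.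

Is this transition state early, central or late? Early or late is judged here by the bond orders: on average the two forming and breaking bonds have come 42% of their way at the transition state (early under 40%, late over 60%), which makes it central; the place on the way, in per cent of the stretch, is a second measure. The path has a single stage.

Then we take H5-C2 and H5-C5 once again: 97% of the way along the stretch of the path in which the bonds change, the electronic energy at B3LYP-D3(BJ)/def2-SVP in the gas phase lies 5.4 kcal/mol below the minimum at the reactant end of the path; H5-C2 measures 1.10 Å (bond order 0.86), H5-C5 measures 1.97 Å (0.05). The point at 97% of that stretch is not the path's end: its energy stands 13.2 kcal/mol above the minimum at the product end of the path. The step carries a -18.6 kcal/mol reaction energy at B3LYP-D3(BJ)/def2-SVP in the gas phase, in electronic energy, between the minima at the two ends of the path.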